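Take the step as drawn, `c1csc(/[CH:7]=[CH:5]/[CH:8]=[CH2:6])c1.C=CC(=O)[CH:3]=[CH2:2]>>C=CC(=O)[C@@H:3]1[CH2:6][CH:8]=[CH:5][C@@H:7](c2cccs2)[CH2:2]1`, and ask first what sits on the reacting atoms. C7 bears the thienyl ring. C3 bears the carbonyl group, which carries a second vinyl group that stays untouched, while C2 and C6 are bare methylene ends.

The step drawn here, read from left to right, is a Diels-Alder reaction.

What must change? C6-C3 and C7-C2 form, closing a ring of six atoms, C8-C5 rises to a double bond, and C6-C8, C5-C7 and C3-C2 each drop to a single bond. The thienyl and carbonyl groups end up on C7 and C3, with C2 between them.

What could be said of the height before any calculation? The forecaster reasoned that the thienyl and carbonyl groups would polarize the two partners against each other in this pairing. That mismatch should put the barrier a little above that of the best-matched pairing. For the whole step the forecaster reasoned that trading two pi bonds for two sigma bonds should make it strongly downhill. It thought the thienyl group and the enone should each give back a little of that through lost conjugation.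

Numbers need a convention: unless something else is named, barriers are counted from the separated molecules and given in electronic energy, in the gas phase, at ωB97M-V/def2-TZVP//B3LYP-D3(BJ)/def2-SVP.

How high, then, is the saddle point? The calculation finds a barrier of 15.7 kcal/mol above the separated molecules, in electronic energy at ωB97M-V/def2-TZVP//B3LYP-D3(BJ)/def2-SVP in the gas phase. The blind forecast of 17.5 kcal/mol for the barrier in electronic energy above the separated molecules at ωB97M-V/def2-TZVP//B3LYP-D3(BJ)/def2-SVP in the gas phase came out 1.8 kcal/mol too high, which counts as a hit.

A barrier is a difference, so what is its zero? The two partners also form a complex, and from that minimum the same saddle point shows a barrier of 18.5 kcal/mol above the complex of the two partners, in electronic energy at ωB97M-V/def2-TZVP//B3LYP-D3(BJ)/def2-SVP in the gas phase. How far apart do the two zeros lie on the level of the geometries? Counted from the complex of the two partners the barrier in electronic energy at B3LYP-D3(BJ)/def2-SVP in the gas phase is 4.9 kcal/mol higher than counted from the separated molecules. One caution: in a basis of this size each partner borrows the other's basis functions once the two are close, which lowers the complex and the transition state by a few kcal/mol against the separated molecules (basis-set superposition).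

Does the height depend on the method, with the structures kept fixed? On the geometries optimised at B3LYP-D3(BJ)/def2-SVP, the saddle point's and those of the minima on both sides, the barrier in electronic energy above the separated molecules in the gas phase comes to 10.4 kcal/mol at B3LYP-D3(BJ)/def2-SVP, 12.1 kcal/mol at M06-2X/6-31G(d), 8.0 kcal/mol at PBE0-D3(BJ)/def2-SVP, 15.4 kcal/mol at ωB97X-D/6-311+G(d,p) and 15.7 kcal/mol at ωB97M-V/def2-TZVP. In which direction does each change push? First, in electronic energy in the gas phase, the change from B3LYP-D3(BJ)/def2-SVP to M06-2X/6-31G(d)//B3LYP-D3(BJ)/def2-SVP raises the barrier, counted from the separated molecules, by 1.7 kcal/mol. Then, in electronic energy in the gas phase, the change from B3LYP-D3(BJ)/def2-SVP to PBE0-D3(BJ)/def2-SVP//B3LYP-D3(BJ)/def2-SVP lowers the barrier, counted from the separated molecules, by 2.4 kcal/mol. Lastly, in electronic energy in the gas phase, the change from B3LYP-D3(BJ)/def2-SVP to ωB97X-D/6-311+G(d,p)//B3LYP-D3(BJ)/def2-SVP raises the barrier, counted from the separated molecules, by 5.0 kcal/mol.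

That leaves the question of where the step leads. The separate sides show a reaction energy of -44.6 kcal/mol between the separate, relaxed molecules of the two sides, in electronic energy at ωB97M-V/def2-TZVP//B3LYP-D3(BJ)/def2-SVP in the gas phase. The blind forecast of -37.0 kcal/mol for the reaction energy in electronic energy between the separate, relaxed molecules of the two sides at ωB97M-V/def2-TZVP//B3LYP-D3(BJ)/def2-SVP in the gas phase came out 7.6 kcal/mol too high. The path itself has a reaction energy of -39.4 kcal/mol between the minima at the two ends of the path, in electronic energy at ωB97M-V/def2-TZVP//B3LYP-D3(BJ)/def2-SVP in the gas phase. The same path has a reaction energy of -33.5 kcal/mol between the minima at the two ends of the path, in electronic energy at B3LYP-D3(BJ)/def2-SVP in the gas phase.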